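`Br/[CH:8]=[CH:1]/[CH:5]=[CH2:2].CO[C:7]1=[CH:4]CCC1=O`

The bonds of this step change in a ring of six atoms, C2, C5, C1, C8, C7 and C4, and the reaction as drawn is `Br/[CH:8]=[CH:1]/[CH:5]=[CH2:2].CO[C:7]1=[CH:4]CCC1=O>>CO[C@@:7]12C(=O)CC[C@@H:4]1[CH2:2][CH:5]=[CH:1][C@H:8]2Br`. As drawn, from left to right, this step is a Diels-Alder reaction. In `[CH2:2]=[CH:5]/[CH:1]=[CH:8]/Br` the chain of four carbons runs C8, C1, C5, C2, with the bromine on C8 and a methylene end at C2. In `CO[C:7]1=[CH:4]CCC1=O` the double bond C4-C7 lies in a five-membered ring; C7 carries the methoxy group and stands next to the carbonyl carbon. Two bonds form, C2-C4 and C8-C7, and they close a new six-membered ring on the old five-membered one. C5-C1 rises to a double bond, while C2-C5, C1-C8 and C4-C7 each drop to a single bond. The transition state is exo.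

How high is the barrier of this step? From which starting point is that height counted, and what do other levels make of the same geometries? Unless something else is named, barriers are counted from the separated molecules and given in electronic energy, in the gas phase, at ωB97M-V/def2-TZVP//B3LYP-D3(BJ)/def2-SVP. The saddle point of the step then stands at a 20.3 kcal/mol barrier in electronic energy above the separated molecules at ωB97M-V/def2-TZVP//B3LYP-D3(BJ)/def2-SVP in the gas phase. A second starting point is the complex that the two molecules form at the reactant end of the path. From there the same saddle point carries a 20.6 kcal/mol barrier in electronic energy above the complex of the two partners at ωB97M-V/def2-TZVP//B3LYP-D3(BJ)/def2-SVP in the gas phase. Counted from the complex of the two partners the barrier in electronic energy at B3LYP-D3(BJ)/def2-SVP in the gas phase is 3.4 kcal/mol higher than counted from the separated molecules. Keep basis-set superposition in mind: with a double-zeta basis, partners that sit close use each other's basis functions, so the complex and the saddle point both come out a few kcal/mol too low relative to the separated molecules.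

The next question concerns the level of theory, with the geometries held fixed. The barrier in electronic energy above the separated molecules in the gas phase, always with the saddle point and the minima on both sides as optimised at B3LYP-D3(BJ)/def2-SVP, comes to 11.0 kcal/mol at B3LYP-D3(BJ)/def2-SVP, 19.4 kcal/mol at M06-2X/def2-TZVP, 9.7 kcal/mol at PBE0-D3(BJ)/def2-SVP, 20.9 kcal/mol at ωB97X-D/def2-TZVP and 20.3 kcal/mol at ωB97M-V/def2-TZVP. How far does each of these lie from the level of the geometry? With B3LYP-D3(BJ)/def2-SVP as the reference, M06-2X/def2-TZVP//B3LYP-D3(BJ)/def2-SVP gives a barrier, counted from the separated molecules, that is 8.4 kcal/mol higher, in electronic energy in the gas phase; with B3LYP-D3(BJ)/def2-SVP as the reference, ωB97X-D/def2-TZVP//B3LYP-D3(BJ)/def2-SVP gives a barrier, counted from the separated molecules, that is 9.9 kcal/mol higher, in electronic energy in the gas phase. In the opposite direction, with B3LYP-D3(BJ)/def2-SVP as the reference, PBE0-D3(BJ)/def2-SVP//B3LYP-D3(BJ)/def2-SVP gives a barrier, counted from the separated molecules, that is 1.3 kcal/mol lower, in electronic energy in the gas phase.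

Where does the step lead? The step has a reaction energy that comes to -32.6 kcal/mol in electronic energy between the minima at the two ends of the path at ωB97M-V/def2-TZVP//B3LYP-D3(BJ)/def2-SVP in the gas phase. The calculation also finds a reaction energy that comes to -28.3 kcal/mol in electronic energy between the minima at the two ends of the path at B3LYP-D3(BJ)/def2-SVP in the gas phase.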